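Which bonds have to be made and broken in `C=CC[N:6]=[N+:7]=[N-:4].COC(=O)OC[C:2]#[CH:3]>>C=CC[n:6]1[n:7][n:4][cH:3][c:2]1COC(=O)OC`, and between which atoms?

As drawn, from left to right, this step is a 1,3-dipolar cycloaddition of an azide to an alkyne.

Two bonds have to be made, N6-C2 and N4-C3. As drawn, none has to be broken outright: each atom that enters the step stays attached to its old neighbours. C2-C3 is a triple bond in the alkyne and a ring bond in the product; N6-N7 and N7-N4 are double bonds in the azide and ring bonds in the product. The left side holds two molecules. The azide `C=CC[N:6]=[N+:7]=[N-:4]` is a chain of three nitrogens: N6 carries an allyl group, N7 in the middle carries the positive formal charge, and N4 at the free end carries the negative one. The alkyne `[CH:3]#[C:2]COC(=O)OC` has a hydrogen on C3, and on C2 a methylene group whose oxygen belongs to a methyl carbonate. The right side is one molecule, `C=CC[n:6]1[n:7][n:4][cH:3][c:2]1COC(=O)OC`, a triazole whose five-membered ring carries no formal charge. Its new bonds place the allyl-bearing N6 next to the carbonate-bearing C2, and N4 next to the hydrogen-bearing C3.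

One set of geometries, optimised at B3LYP-D3(BJ)/def2-SVP, serves both levels; reaction energies are differences between the separate, relaxed molecules of the two sides; the comparison is of electronic energies in the gas phase. For this step the calculation gives a reaction energy of -76.2 kcal/mol at M06-2X/def2-TZVP and of -79.2 kcal/mol at ωB97M-V/def2-TZVP; that is a shift of -3.0 kcal/mol. Among the 427 steps counted for this class, the shift has a median of -3.5 kcal/mol, eight of ten from -4.5 kcal/mol to -3.1 kcal/mol; this step is among those counted and lies over that span. For a further step in this class, take 3.5 kcal/mol off the value at M06-2X/def2-TZVP, and the result estimates its reaction energy at ωB97M-V/def2-TZVP, allowing 1.0 kcal/mol (how far the span above reaches from its median); it is the shift's spread that the margin measures: how near either level comes to the true value is another matter. This step by the rule: -76.2 kcal/mol less 3.5 kcal/mol comes to -79.7 kcal/mol; at ωB97M-V/def2-TZVP the calculation gives -79.2 kcal/mol; 0.5 kcal/mol apart, inside the margin; since the margin is the span's longer side, a step beyond the end nearer the median can still lie inside it.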